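Question: which bonds have to be made and broken in `CC[C:9](=[CH2:7])[CH:8]=[O:4].C1C[CH:6]=[CH:2]O1>>CC[C:9]1=[CH:8][O:4][C@H:2]2OCC[C@H:6]2[CH2:7]1`, and what barrier does the step have?

As drawn, from left to right, this step is a hetero-Diels-Alder reaction of a heterodiene with an alkene.

C7-C6 and O4-C2 are the two bonds to be made. Nothing is broken outright: four further bonds change their order. The heterodiene is the open-chain molecule. Its methylene end C7 is doubly bonded to C9, C9 carries an ethyl group and is singly bonded to C8, and C8, which bears one hydrogen, is doubly bonded to O4. The alkene is a five-membered ring of one oxygen, two methylene groups and the double bond C6-C2. C2 is bonded to the ring oxygen, C6 is bonded to a ring methylene, and each of the two bears one hydrogen. The new bonds join the two ends of the heterodiene, C7 and O4, to C6 and C2 in that pairing. C7-C9 drops to a single bond, C8-O4 drops to a single bond, C6-C2 drops to a single bond, and C9-C8 rises to a double bond. At the saddle point the reacting atoms form a ring of six atoms, and the transition state is endo. The product is bicyclic: a new six-membered ring of O4, C2, C6, C7, C9 and C8 shares C2 and C6 with the five-membered ring of the alkene. C2 now bears two oxygens, C7 is a ring methylene, and the ethyl group stands on C9, at the one double bond left in the molecule.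

Geometries from B3LYP-D3(BJ)/def2-SVP; on them electronic energies in the gas phase, barriers from the separated molecules. The barrier of this step: 22.2 kcal/mol at B3LYP/def2-SVP; 13.8 kcal/mol at B3LYP-D3(BJ)/def2-SVP; the move, -8.4 kcal/mol. The 153 steps of its class computed alike show -7.4 kcal/mol in the median for that change, eight of ten between -8.5 kcal/mol and -6.5 kcal/mol: this step lies inside that span. The barrier at B3LYP/def2-SVP with the class's median added came within 1.1 kcal/mol of the barrier at B3LYP-D3(BJ)/def2-SVP in eight of ten or more of these steps: allow for as much on a next step of the class. Held against this step: the sum, 14.8 kcal/mol, lies 1.0 kcal/mol from the barrier at B3LYP-D3(BJ)/def2-SVP, 13.8 kcal/mol: inside the allowance.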